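Before any numbers, I look at what sits on the atoms that take part, and here are both ends of the step: `C[C:5](=[CH2:2])[CH-:9][N+:7]#[C:4]c1cccc(Cl)c1>>C[C:5]1=[CH:9][N:7]=[C:4](c2cccc(Cl)c2)[CH2:2]1`.

Start on the left. C4, the carbon at the end of the triple bond to N7, carries a chlorophenyl ring with the chlorine meta to the point of attachment. N7 carries the formal plus charge. Its other neighbour is C9, which has one hydrogen and the formal minus charge. C9 is joined to C5, and C5 carries a methyl group and a double bond out to C2, a methylene end with nothing else on it.

On the right, C2, C4, N7, C9 and C5 make a ring of five atoms. The methyl group stays on C5, the aryl group stays on C4, and the formal charges are gone. The one new bond drawn is C4-C2. C5-C2 drops to a single bond, C9-C5 rises to a double bond, and C4-N7 is drawn triple on the left and double on the right.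

As drawn, from left to right, this step is a 1,5-electrocyclisation of a C-vinyl nitrile ylide.

What I want to know is plain. How high is the barrier to bring C2 over to C4? How far does that number differ from level to level? And what is the reaction energy at each level?

The calculation located the saddle point and the minima on both sides at B3LYP-D3(BJ)/def2-SVP, and every other level here is a single point on those structures. Unless something else is named, barriers are counted from the reactant at its lowest located minimum and given in electronic energy, in the gas phase, at B3LYP-D3(BJ)/def2-SVP.

On the structures as optimised, the step has a barrier that comes to 13.0 kcal/mol in electronic energy above the reactant at its lowest located minimum at B3LYP-D3(BJ)/def2-SVP in the gas phase. The first single point brings a barrier that comes to 13.3 kcal/mol in electronic energy above the reactant at its lowest located minimum at M06-2X/6-311+G(d,p)//B3LYP-D3(BJ)/def2-SVP in the gas phase. The second single point brings a barrier that comes to 13.2 kcal/mol in electronic energy above the reactant at its lowest located minimum at M06-2X/6-31G(d)//B3LYP-D3(BJ)/def2-SVP in the gas phase.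

Now the reaction energies, taken in the same sequence. The step as optimised comes with a -42.9 kcal/mol reaction energy in electronic energy between the reactant and the product, each at its lowest located minimum at B3LYP-D3(BJ)/def2-SVP in the gas phase. The first single point gives a -47.8 kcal/mol reaction energy in electronic energy between the reactant and the product, each at its lowest located minimum at M06-2X/6-311+G(d,p)//B3LYP-D3(BJ)/def2-SVP in the gas phase. The second single point gives a -50.4 kcal/mol reaction energy in electronic energy between the reactant and the product, each at its lowest located minimum at M06-2X/6-31G(d)//B3LYP-D3(BJ)/def2-SVP in the gas phase.

That leaves the barrier at each single point, set beside the value from the level of the geometry. The first single point comes up here. Going from B3LYP-D3(BJ)/def2-SVP to M06-2X/6-311+G(d,p)//B3LYP-D3(BJ)/def2-SVP, in electronic energy in the gas phase, moves the barrier, counted from the reactant at its lowest located minimum, by 0.3 kcal/mol: the two values count as about the same. The second single point comes next. Going from B3LYP-D3(BJ)/def2-SVP to M06-2X/6-31G(d)//B3LYP-D3(BJ)/def2-SVP, in electronic energy in the gas phase, moves the barrier, counted from the reactant at its lowest located minimum, by 0.2 kcal/mol: the two values count as about the same.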